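Notes to self on the formyl shift in `C[C:9](=[C:2](O)O)[C@@H:1](O)[CH:5]=O`, going to `C/C(=C\O)C(O)(O)C=O`.

On seeing the structures, the forecaster pictured a single move in which the formyl carbon hops across the three-carbon unit. What the drawings say is plain enough. C5 is the aldehyde carbon, and in the reactant it sits on C1, the carbon that carries one hydroxyl group. In the product it sits on C2, the carbon that carries two hydroxyl groups. C9, with its methyl group, lies between them. C2-C5 forms, C1-C5 breaks. C2-C9 drops to a single bond and C1-C9 rises to a double bond. The reacting atoms C1, C9, C2 and C5 make a ring of four atoms at the saddle point.

The forecaster reasoned that a carbon migration of this kind should be costly, since the migrating group would be tied strongly to neither terminus at the top. It thought the substituents would soften this. In the forecaster's view, C2 should take up the formyl carbon willingly, and the hydroxyl group on C1 could steady the enol that emerges as the old bond lets go. The forecaster concluded that the barrier should come out below that of a bare hydrocarbon shift of the same type. The forecaster judged the two ends of the step to be alike in kind, so it expected a transition state that would lie centrally between them. Both partial bonds were expected to be stretched well past a normal single bond, and the forming one was expected to be the slightly longer of the two.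

Now to the calculation, geometry to start with. For reference, the old bond begins from a C1-C5 distance of 1.51 Å at the reactant end of the path, and the new one ends up with a C2-C5 distance of 1.54 Å at the product end of the path. The optimised saddle point has a C2-C5 distance of 1.84 Å at the transition state. On that bond, the forecast of 2.15 Å for C2-C5 was 0.31 Å too long. The departing bond shows a C1-C5 distance of 1.88 Å. The forecast of 2.10 Å for C1-C5 was 0.22 Å too long. Side by side, C1-C5 at the transition state, 1.88 Å, is longer than C2-C5, 1.84 Å. The mode that carries the system over the top has a single imaginary frequency of 890i cm-1.

Next question: how far have the bonds come at that point? A word on terms: by bond order is meant the Wiberg bond order in the IAO basis, by charge the IAO charge, at B3LYP-D3(BJ)/def2-SVP. The computed structure shows a bond order of 0.53 for C2-C5 at the transition state and a bond order of 0.53 for C1-C5. In the carbon backbone I note a bond order of 1.20 for C1-C9 and a bond order of 1.09 for C2-C9. In terms of progress, the two forming and breaking bonds have made 52% of their change in bond order on average. As for where the saddle point lies, the blind forecast that the transition state would be central holds: the transition state is central. Also for the notes: along the path the bonds change in one stage.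

Charges on the migrating carbon, for later reference: C5 carries a charge of 0.24 e on C5 at the reactant end of the path and a charge of 0.15 e on C5 at the transition state.

Energies come at the end. Convention: what follows is electronic energy at M06-2X/def2-TZVP on geometries from B3LYP-D3(BJ)/def2-SVP in the gas phase wherever nothing else is named, with each barrier counted from the minimum at the reactant end of the path. The two minima are separated by a reaction energy of 1.7 kcal/mol in electronic energy between the minima at the two ends of the path at M06-2X/def2-TZVP//B3LYP-D3(BJ)/def2-SVP in the gas phase. The climb to the four-membered saddle point comes out as a barrier of 57.2 kcal/mol in electronic energy above the minimum at the reactant end of the path at M06-2X/def2-TZVP//B3LYP-D3(BJ)/def2-SVP in the gas phase. Set against this number, the blind forecast of 36.0 kcal/mol for the barrier in electronic energy above the minimum at the reactant end of the path at M06-2X/def2-TZVP//B3LYP-D3(BJ)/def2-SVP in the gas phase was 21.2 kcal/mol too low.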